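`[Cl:4][C:9][Cl:7].COC(=O)OC(C)(C)[C:3]#[CH:8]>>COC(=O)OC(C)(C)[C:3]1=[CH:8][C:9]1([Cl:4])[Cl:7]`

`[Cl:4][C:9][Cl:7].CC(C)(c1cccc(C#N)c1)[C:3]#[CH:8]>>CC(C)(c1cccc(C#N)c1)[C:3]1=[CH:8][C:9]1([Cl:4])[Cl:7]`

Taken from left to right as drawn, each of the two reactions is an addition of a singlet carbene to an alkyne (a cyclopropene forms).

One group separates the two structures: the methoxycarbonyloxy member carries a methoxycarbonyloxy group where the 3-cyanophenyl member carries a 3-cyanophenyl group. The left-hand side of each reaction holds two molecules. One of them is a carbene in both members: carbon C9 bearing two chlorine atoms, Cl4 and Cl7, and bonded to nothing else. The other is a terminal alkyne, with its triple bond between C3 and C8. C8 bears a hydrogen, and C3 bears a carbon with two methyl groups on it. The right-hand side of each reaction holds one molecule, with a three-membered ring of C3, C8 and C9. Two bonds form, C9-C8 and C9-C3, and none breaks. C8-C3 drops to a double bond.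

On both sides of each reaction, the changed group is attached to the carbon with the two methyl groups. That carbon is bonded to C3, so the group stands further off, one atom away from C3. In the methoxycarbonyloxy member, an oxygen links the group to that carbon, and the carbonyl carbon and the methoxy end lie beyond it. In the 3-cyanophenyl member, a carbon of the benzene ring is bonded to that carbon, and the cyano group stands meta to this link.

Lower means more negative or less positive, and a lower member is named only where the two differ by more than 1.0 kcal/mol; the four reaction energies are electronic energies, computed for the gas phase; either member's reaction energy is a difference between the separate, relaxed molecules of the two sides: right-hand side less left-hand side; the structures of reactants and products were optimised once, at B3LYP-D3(BJ)/def2-SVP, and both levels use them.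

The methoxycarbonyloxy member's reaction energy at B3LYP/def2-SVP amounts to -68.0 kcal/mol, the 3-cyanophenyl member's to -66.6 kcal/mol, so that the methoxycarbonyloxy member lies 1.4 kcal/mol lower.

At B3LYP-D3(BJ)/def2-SVP the methoxycarbonyloxy member shows a reaction energy of -75.6 kcal/mol, the 3-cyanophenyl member one of -74.0 kcal/mol; the two differ by 1.6 kcal/mol, with the methoxycarbonyloxy member the lower.

On paper, the 3-cyanophenyl member's reaction forwards and the methoxycarbonyloxy member's backwards add up to an exchange, whose energy is the 3-cyanophenyl member's reaction energy less the methoxycarbonyloxy member's.

The step from B3LYP/def2-SVP to B3LYP-D3(BJ)/def2-SVP changes the reaction energy of the methoxycarbonyloxy member by -7.6 kcal/mol and that of the 3-cyanophenyl member by -7.4 kcal/mol; that takes the difference from +1.4 kcal/mol to +1.6 kcal/mol: a change of 0.2 kcal/mol.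

For this class the count runs over 249 pairs, which draw on 147 reactions: this change of level shifts a reaction energy by 4.6 kcal/mol and the difference within a pair by 0.3 kcal/mol, median sizes; in eight pairs out of ten the difference changes by at most 0.8 kcal/mol; ranking is possible at B3LYP/def2-SVP for 67 pairs: at B3LYP-D3(BJ)/def2-SVP the ranking comes out the same in 54, opposite in 1, too close to call in 12; the pairs counted for the class include this pair.

If a further pair from the class is to be judged, estimate the difference at B3LYP-D3(BJ)/def2-SVP by the one at B3LYP/def2-SVP; eight times out of ten the two lie within 0.8 kcal/mol; the ranking is kept in 54 of 67 ranked pairs; one reaction energy alone shifts by 4.6 kcal/mol in the median, at least double the 0.3 kcal/mol of a difference; agreement between the two settings is counted; the accuracy of either level is a separate matter.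

This pair's own difference changes by 0.2 kcal/mol between the two settings, within the rule's 0.8 kcal/mol; and the methoxycarbonyloxy member keeps the lower reaction energy from B3LYP/def2-SVP to B3LYP-D3(BJ)/def2-SVP.

How often such an estimate holds was counted on some computed cases of the class; for further cases it may hold less often.

On the same geometries the more reliable ωB97M-V/def2-TZVP gives reaction energies of -69.2 kcal/mol for the methoxycarbonyloxy member and -67.8 kcal/mol for the 3-cyanophenyl member.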